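`CN(C)C(=O)c1cnc[c:9]([N:3]=[N+:4]=[N-:1])[n:2]1`

Two pyrazines are compared here, each with an azide on C9 beside the ring nitrogen N2: `CN(C)C(=O)c1cnc[c:9]([N:3]=[N+:4]=[N-:1])[n:2]1` and `CC(=O)Oc1cnc[c:9]([N:3]=[N+:4]=[N-:1])[n:2]1`. The other ring carbon bonded to N2 bears the one group that differs, dimethylcarbamoyl in the former and acetoxy in the latter. The step is drawn as `CN(C)C(=O)c1cnc[c:9]([N:3]=[N+:4]=[N-:1])[n:2]1>>CN(C)C(=O)c1cnc[c:9]2[n:3][n:4][n:1][n:2]12`, and the acetoxy member closes in the same way. N2-N1 forms in this step. The new ring in the drawn product has five members and is fused to the pyrazine. The varied group therefore stands next to N2, an atom that gains a bond, and its own atoms take no part in the bond change.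

From the structures one would expect the barrier to depend chiefly on how nucleophilic N2 is. The forecaster expected the acetoxy oxygen to donate lone-pair density toward N2 despite its inductive pull. It reasoned that the dimethylcarbamoyl carbonyl would drain pi density from N2, and it expected a higher transition state for that member. The forecaster concluded that the acetoxy member should have the lower barrier. It reasoned that neither group would be a strong donor or acceptor, and it judged the gap accordingly.

Unless the sentence names something else, read every energy as electronic energy at ωB97M-V/def2-TZVP on geometries from B3LYP-D3(BJ)/def2-SVP in the gas phase and every barrier as measured from the minimum at the reactant end of the path. On the direction of the effect, the blind forecast that the acetoxy member would have the lower barrier does not hold: the barrier in electronic energy above the minimum at the reactant end of the path at ωB97M-V/def2-TZVP//B3LYP-D3(BJ)/def2-SVP in the gas phase for the dimethylcarbamoyl member, 21.0 kcal/mol, is lower than that for the acetoxy member, 22.8 kcal/mol. The blind forecast of 1.5 kcal/mol for the gap by which the acetoxy member would lie below the other, both barriers taken in electronic energy above the minimum at the reactant end of the path at ωB97M-V/def2-TZVP//B3LYP-D3(BJ)/def2-SVP in the gas phase, came out 3.3 kcal/mol too large. Read from one member to the other, the barrier in electronic energy above the minimum at the reactant end of the path at ωB97M-V/def2-TZVP//B3LYP-D3(BJ)/def2-SVP in the gas phase of the acetoxy member lies 1.8 kcal/mol above that of the dimethylcarbamoyl member.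

The bond to examine at each saddle point is N2-N1, the one bond that the drawing has forming. In the optimised structures, N2-N1 at the transition state of the dimethylcarbamoyl member, 1.94 Å, is longer than that bond at the transition state of the acetoxy member, 1.90 Å. Bond orders are Wiberg bond orders in the IAO basis, at B3LYP-D3(BJ)/def2-SVP. In those terms, the share of its change in bond order that N2-N1 has made at the transition state of the dimethylcarbamoyl member, 39%, and that at the transition state of the acetoxy member, 42%, are about the same. As for position along the path, the transition state of the dimethylcarbamoyl member is early, while the transition state of the acetoxy member is central.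

The far end of the path comes next. Between the two minima, the reaction energy in electronic energy between the minima at the two ends of the path at ωB97M-V/def2-TZVP//B3LYP-D3(BJ)/def2-SVP in the gas phase for the dimethylcarbamoyl member, -2.0 kcal/mol, is lower than that for the acetoxy member, 2.7 kcal/mol.

The energies from the geometry calculation itself offer a second reading of the barriers. That calculation shows a 21.9 kcal/mol barrier in electronic energy above the minimum at the reactant end of the path at B3LYP-D3(BJ)/def2-SVP in the gas phase for the dimethylcarbamoyl member. The acetoxy counterpart comes to a 23.9 kcal/mol barrier in electronic energy above the minimum at the reactant end of the path at B3LYP-D3(BJ)/def2-SVP in the gas phase for the acetoxy member.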